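`[Au+:1]<-1(<-[C:2]2N(C=CN2C(C)C)C(C)C)<-[C:5](c2c3c(ccc2[OH:4])n(CC)c2-c4cc(ccc4CCc23)O)#[C:3]1C`

A: On both sides of the step the fused ring system keeps its ethyl on nitrogen and its second hydroxyl, and C3 keeps its methyl.

B: The ligand stays on gold as well. Here is the step: `[Au+:1]<-1(<-[C:2]2N(C=CN2C(C)C)C(C)C)<-[C:5](c2c3c(ccc2[OH:4])n(CC)c2-c4cc(ccc4CCc23)O)#[C:3]1C>>[Au:1]([c:5]1[c:3](C)[oH+:4]c2c1c1c(cc2)n(c2c1CCc1ccc(O)cc-21)CC)<-[C:2]1N(C(C)C)C=CN1C(C)C`

A: Behind both geometries and energies stands a neural network potential, OrbMol v2.

B: In the starting complex Au1 holds a diisopropyl imidazolylidene carbene. The alkyne C5-C3 lies side-on on Au1, with the methyl on C3 and an aryl ring on C5. The hydroxyl O4 sits on the ring carbon next to the one bearing C5.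

A: What happens here is the attack of an ortho heteroatom on an aryl alkyne bound to gold. The aryl ring belongs to a fused system: a five-membered ring holds the nitrogen with its ethyl, and a six-membered ring closed by an ethylene bridge leads to a phenol ring.

B: By the drawing, C3-O4 forms, and Au1-C3 breaks. After the step, C5, C3, O4 and two aryl carbons make a new five-membered ring, O4 still bears its hydrogen, and Au1 holds C5 and C2.

A: What is the charge on the whole complex?

B: The system is a singly charged cation, treated without a counterion.

A: The drawing leaves the path open. How far has O4 come at the transition state, and how far has gold left C3?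

B: C3-O4 moves from 1.87 Å in the transition structure to 1.54 Å after the step. Before the step Au1-C3 is 2.25 Å, at the transition state 2.85 Å, after the step 2.97 Å.

A: What do C5 and the alkyne unit do meanwhile?

B: Au1-C5 passes from 2.27 Å through 2.08 Å in the transition structure to 2.06 Å. At the transition state C5-C3 measures 1.29 Å; it is 1.23 Å before the step and 1.32 Å after the step. The angle Au1-C5-C3 passes from 73° before the step to 114° in the transition state and to 121° after the step.

A: And what happens on the carbene side?

B: Before the step Au1-C2 is 2.04 Å, at the transition state 2.05 Å, after the step 2.05 Å. At the saddle point the angle C2-Au1-C5 is 178°, after the step 179°.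

A: How much energy does the step take?

B: OrbMol v2 was fitted to ωB97M-V/def2-TZVPD; a small network taught at that level on like steps corrected its electronic energies. The electronic energies hold no zero-point energy. Gas-phase electronic energy is meant, counted from the starting form. The path runs over a saddle point 25.5 kcal/mol above the start.

A: One initial conformer underlies the barrier. Where does the path end?

B: The step ends 22.4 kcal/mol above its start. The end point has a return barrier of 3.1 kcal/mol.

A: What about the rest of the cycle?

B: Just this step of the cycle was computed.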